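Question: follow the step `[CH:7]#[N+:4][NH-:2].Fc1c(F)c(F)c([C:1]#[CH:6])c(F)c1F>>Fc1c(F)c(F)c(-[c:1]2[cH:7][n:4][nH:2][cH:6]2)c(F)c1F` along its path, and say where the transition state lies and how high the barrier is.

The step drawn here, read from left to right, is a 1,3-dipolar cycloaddition of a nitrile imine to an alkyne.

The answer begins at the reactant end, with two separate molecules. One of them, `[CH:7]#[N+:4][NH-:2]`, is an open chain of three heavy atoms: C7, N4 and N2. C7 carries one hydrogen and is joined to N4 by a triple bond. N4 bears a formal positive charge. N2 bears a formal negative charge and one hydrogen, and it is joined to N4 by a single bond. The other molecule, `Fc1c(F)c(F)c([C:1]#[CH:6])c(F)c1F`, has its triple bond between C1 and C6. C6 carries one hydrogen, and C1 is attached to a benzene ring whose other five positions each bear a fluorine atom.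

Now the right-hand side. In `Fc1c(F)c(F)c(-[c:1]2[cH:7][n:4][nH:2][cH:6]2)c(F)c1F` the atoms are linked in a ring in the sequence C1, C7, N4, N2, C6 and back to C1, and the fluorinated benzene ring stays on C1. Two bonds must form to close this ring. The new bond C7-C1 joins the carbon end of the chain to the ring-bearing carbon of the triple bond, and the new bond N2-C6 joins the nitrogen end of the chain to the carbon that carries hydrogen. C7-N4 and C1-C6, drawn as triple bonds on the left, stand as ring bonds on the right. N4 and N2 carry no formal charge in the structure as drawn on the right. The drawings leave open the place of the transition state and the height of the barrier.

Two conventions apply from here on. Bond orders are Wiberg bond orders in the IAO basis. Energies are given in electronic energy at B3LYP-D3(BJ)/def2-SVP in the gas phase and a barrier is counted from the complex of the two partners, unless something else is named.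

Where does the transition state lie? The transition state is reached at 23% of the stretch of the path in which the bonds change.

The atoms to look at now are C7 and C1, and N2 and C6: once 24% of the stretch of the path in which the bonds change lies behind, the electronic energy at B3LYP-D3(BJ)/def2-SVP in the gas phase has come to 11.5 kcal/mol above the complex of the two partners; C7-C1 measures 2.39 Å (bond order 0.22), N2-C6 measures 2.29 Å (0.25).

Is this transition state early or late? At the transition state the two forming bonds stand, on average, at 17% of their change in bond order; under 40% counts as early and over 60% as late, so it is early; the per cent of the stretch measures something else, the place on the way.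

How high is the barrier? In the calculation the step has a barrier of 11.5 kcal/mol in electronic energy above the complex of the two partners at B3LYP-D3(BJ)/def2-SVP in the gas phase. Beside it stands a barrier of 12.3 kcal/mol in electronic energy above the complex of the two partners at ωB97M-V/def2-TZVP//B3LYP-D3(BJ)/def2-SVP in the gas phase.

The path has a single stage.

Where do C7-C1 and N2-C6 stand at the close of the stretch? Once 99% of the stretch of the path in which the bonds change lies behind, the electronic energy at B3LYP-D3(BJ)/def2-SVP in the gas phase has come to 90.0 kcal/mol below the complex of the two partners; C7-C1 measures 1.49 Å (bond order 1.22), N2-C6 measures 1.42 Å (1.23).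

From the point at 99% of that stretch the energy has 16.3 kcal/mol yet to fall to the minimum at the product end of the path. The calculation gives the step a reaction energy of -106.3 kcal/mol in electronic energy between the minima at the two ends of the path at B3LYP-D3(BJ)/def2-SVP in the gas phase.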